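Start with what the forecaster could see, and what it could not. It saw the structures, the bond that changes, the level, the medium and the questions asked. It saw not one number from the calculation. You now get the same view of the step: `CC[C:8](/[CH:1]=[N:4]/c1ccccc1)=[N+:9]=[N-:7]>>CC[c:8]1[cH:1][n:4](-c2ccccc2)[n:7][n:9]1`.

As drawn, from left to right, this step is a ring closure of an alpha-diazoimine to a 1,2,3-triazole.

Let us read the drawing together. C8 carries the ethyl group and the diazo unit, with N9 in the middle of that unit and N7 at its end. C8 is joined to C1, and C1 is double-bonded to the imine nitrogen N4. The phenyl group stands on N4. As drawn, one bond forms, N4-N7, and it closes a five-membered ring of C8, C1, N4, N7 and N9.

What would you reason from that? The forecaster pictured the lone pair of N4 swinging onto N7 and the pi system spreading anew over five atoms. It reasoned that the aligned pi system of the reactant should keep the barrier down. It thought that the product would gain stabilisation from its ring and shed the charge separation of the diazo group. The forecaster judged that neither the ethyl group nor the phenyl group would polarise the system strongly. It assumed that an intramolecular closure would add no large entropic cost beyond one single-bond rotation.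

And the transition state, what should it look like? The forecaster reasoned that a strongly downhill step should come with an early transition state. It expected the forecast bond between N4 and N7 to be still long at the saddle point and the pi system to be only starting to reorganise.

Now to the calculation, and first to the ground rules for its energies: here the level is ωB97M-V/def2-TZVP//B3LYP-D3(BJ)/def2-SVP in the gas phase, energies are told in free energy (harmonic, 1 atm) and a barrier is measured from the minimum at the reactant end of the path, save where something else is named. Where do the two ends of the path lie? The step comes out with a reaction energy that comes to -22.1 kcal/mol between the minima at the two ends of the path, in free energy (harmonic, 1 atm) at ωB97M-V/def2-TZVP//B3LYP-D3(BJ)/def2-SVP in the gas phase.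

How high is the climb on the way there? The calculation gives a 9.8 kcal/mol barrier above the minimum at the reactant end of the path, in free energy (harmonic, 1 atm) at ωB97M-V/def2-TZVP//B3LYP-D3(BJ)/def2-SVP in the gas phase. The blind forecast of 14.0 kcal/mol for the barrier in free energy (harmonic, 1 atm) above the minimum at the reactant end of the path at ωB97M-V/def2-TZVP//B3LYP-D3(BJ)/def2-SVP in the gas phase turned out 4.2 kcal/mol too high.

Next, take the new ring bond. The path ends with an N4-N7 distance of 1.35 Å at the product end of the path, and it passes through an N4-N7 distance of 2.30 Å at the transition state. The forecast of 2.05 Å for N4-N7 turned out 0.25 Å too short.

For the electrons you need a scale, and here it is: bond orders are Wiberg bond orders in the IAO basis and charges are IAO charges, at B3LYP-D3(BJ)/def2-SVP. What do the two atoms of the new bond carry? On N4 you find a charge of -0.30 e on N4 at the reactant end of the path, and then a charge of -0.27 e on N4 at the transition state. N7 has a charge of -0.08 e on N7 at the reactant end of the path, and then a charge of -0.04 e on N7 at the transition state.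

What is the overall shape of the path? The path runs in two stages through a single transition state, with no minimum between them. The calculation assigns this saddle point a single imaginary frequency of 168i cm-1.

So where on the path does the transition state stand? Look around the ring. The structure shows a C1-C8 bond order of 1.22 at the transition state, an N4-C1 bond order of 1.64 and an N9-N7 bond order of 2.23. The new bond has an N4-N7 bond order of 0.29. N4-N7 stands at 19% of its change in bond order. The blind forecast that the transition state would be early holds: the transition state is early.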